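In `C[C:3]1=[C:11](F)[CH2:8][CH:7]=[CH:4][CH2:6]1`, a methyl group sits on C3 and a fluorine atom on C11, and these two carbons are joined by a double bond; C3 is bonded to the reacting carbon C6, and C11 to the reacting carbon C8. The product side holds `C[c:3]1[c:11](F)[cH:8][cH:7][cH:4][cH:6]1` and `[H][H]`. As drawn, from left to right, this step is a loss of dihydrogen from a cyclohexa-1,4-diene to an arene. The reactant is a six-membered carbon ring with a further double bond, C4-C7, and two methylene carbons, C6 and C8. C8 carries H8 and another hydrogen and has C7 as its other ring neighbour; C6 carries H6 and another hydrogen and has C4 as its other ring neighbour. On the product side stand a benzene ring bearing the methyl group and the fluorine atom on neighbouring carbons, and a molecule of dihydrogen. C8-C7 and C3-C6, drawn single in the reactant, and C4-C7, drawn double there, are bonds of that benzene ring. The new bond is H8-H6; C8-H8 and C6-H6 are gone. Both levels are run on one set of geometries, from B3LYP-D3(BJ)/def2-SVP; the energies are electronic, in the gas phase; reaction energies are differences between the separate, relaxed molecules of the two sides. This step's reaction energy is 0.1 kcal/mol at B3LYP-D3(BJ)/def2-SVP and -1.5 kcal/mol at B3LYP-D3(BJ)/def2-TZVP; that is a shift of -1.6 kcal/mol; the two levels give the reaction energy opposite signs. Over 117 counted steps of this class, the median shift is -1.9 kcal/mol and eight of ten fall between -2.1 kcal/mol and -1.6 kcal/mol; this step, one of those counted, lies at the upper end of that span. On a further step of the class, take 1.9 kcal/mol off its reaction energy at B3LYP-D3(BJ)/def2-SVP to estimate the one at B3LYP-D3(BJ)/def2-TZVP, with a margin of 0.3 kcal/mol (how far that span reaches from its median); such a margin covers the move from one level to the other and says nothing of the error left at the second. For this step the rule yields 0.1 kcal/mol less 1.9 kcal/mol, that is -1.8 kcal/mol; the value computed at B3LYP-D3(BJ)/def2-TZVP is -1.5 kcal/mol, 0.3 kcal/mol away, inside the margin. This step's reaction energy is better taken from ωB97M-V/def2-TZVP, which on the same geometries gives +2.9 kcal/mol. In electronic energy the step is therefore uphill, not downhill.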